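Let us put the step on the board and read it before we touch an energy: `C/[N:6]=[N+:7](\C)[N-:1]c1ccc(F)cc1.Cl[C:9]#[CH:2]>>C[N:6]1[N:7](C)[N:1](c2ccc(F)cc2)[C:9](Cl)=[CH:2]1`. We take the chain of three nitrogens to begin with. N1 carries the fluorophenyl ring and a formal negative charge, N7 in the middle carries a methyl group and a formal positive charge, and N6 at the other end carries the second methyl group. On the alkyne, C9 carries the chlorine and C2 carries a hydrogen.

As drawn, from left to right, this step is a 1,3-dipolar cycloaddition of an azimine to an alkyne.

Two bonds form, N6-C2 and N1-C9, and a five-membered ring closes. N6-N7 drops to a single bond. The product ring is drawn with three nitrogens in a row and a double bond between C9 and C2.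

Now to the questions on our minds. How high does the saddle point stand above the two separated molecules? When one of us says "the barrier", which number is meant? How far apart do the different kinds of energy place this one saddle point?

We need a convention for all of this: the level is ωB97M-V/def2-TZVP//B3LYP-D3(BJ)/def2-SVP in the gas phase and the energies are given in electronic energy, unless something else is named; a barrier is counted from the separated molecules. The calculation finds a barrier in electronic energy above the separated molecules at ωB97M-V/def2-TZVP//B3LYP-D3(BJ)/def2-SVP in the gas phase that comes to 15.9 kcal/mol. With zero-point energy included, we write down a barrier in electronic energy with zero-point energy above the separated molecules at ωB97M-V/def2-TZVP//B3LYP-D3(BJ)/def2-SVP in the gas phase that comes to 16.6 kcal/mol. Enthalpy is the next entry on the board, with a barrier in enthalpy above the separated molecules at ωB97M-V/def2-TZVP//B3LYP-D3(BJ)/def2-SVP in the gas phase that comes to 16.0 kcal/mol.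

Free energy comes next, and the harmonic treatment gives a barrier in free energy (harmonic, 1 atm) above the separated molecules at ωB97M-V/def2-TZVP//B3LYP-D3(BJ)/def2-SVP in the gas phase that comes to 28.1 kcal/mol. Going from electronic energy to free energy (harmonic, 1 atm) at B3LYP-D3(BJ)/def2-SVP in the gas phase raises the barrier, counted from the separated molecules, by 12.2 kcal/mol.

Let us be clear about the soft vibrations. In the treatment of low modes after Grimme, the entropy of each vibration lies between that of a harmonic oscillator and that of a free rotor, the softer the vibration the closer to the rotor, while zero-point energy and enthalpy stay harmonic. That treatment gives a barrier in free energy (low modes after Grimme, 1 atm) above the separated molecules at ωB97M-V/def2-TZVP//B3LYP-D3(BJ)/def2-SVP in the gas phase that comes to 28.5 kcal/mol.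

The standard state is the last entry in this column. The harmonic treatment now gives a barrier in free energy (harmonic, 1 M) above the separated molecules at ωB97M-V/def2-TZVP//B3LYP-D3(BJ)/def2-SVP in the gas phase that comes to 26.2 kcal/mol. The treatment after Grimme gives a barrier in free energy (low modes after Grimme, 1 M) above the separated molecules at ωB97M-V/def2-TZVP//B3LYP-D3(BJ)/def2-SVP in the gas phase that comes to 26.6 kcal/mol.

Where does the step lead?

The path has a reaction energy of -49.4 kcal/mol in electronic energy between the minima at the two ends of the path at ωB97M-V/def2-TZVP//B3LYP-D3(BJ)/def2-SVP in the gas phase. The geometry level has a reaction energy of -46.4 kcal/mol in electronic energy between the minima at the two ends of the path at B3LYP-D3(BJ)/def2-SVP in the gas phase.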